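I look at the two reactants and begin where the forecaster began. The forecaster pictured the four reacting atoms in one small ring, exchanging partners. I write the reactants down: `[H]/[N:8]=[CH:6]/CC` and `C[NH:9][CH2:4]N`. The product is `CC[CH:6]([NH:8][CH2:4]N)[NH:9]C`.

What must change? I read it off the drawings. N9-C6 forms. C4-N8 forms. C4-N9 breaks. In the reactant C6 and N8 share a double bond. In the product that bond is drawn single. The reacting atoms C4, N8, C6 and N9 make a ring of four atoms at the transition state.

Now the forecaster's reasoning. The forecaster reasoned that the second amino group on C4 would steady that carbon as its bond to N9 stretched. It reasoned that this would let the breaking bond lengthen beyond an ordinary single bond. The forecaster thought the methyl group on N9 would make that nitrogen a better nucleophile toward C6. The forecaster argued that the lone pairs could align only poorly in so small a ring. With no proton relay at hand, it expected a barrier above that of a simple amine addition to an imine. The forecaster judged bond breaking and bond making to be in balance, so it expected a central transition state. It expected the new bond to C6 to be long at that point.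

I commit to that account and turn to the calculation. Geometry comes before anything else. At the saddle point the calculation gives lengths of 1.54 Å for N9-C6 and 2.58 Å for C4-N8 and 2.38 Å for C4-N9 at the transition state. On the two bonds at C4: C4-N9 at the transition state, 2.38 Å, is shorter than C4-N8, 2.58 Å.

Next I ask how far each bond has changed. One convention to fix: bond orders are Wiberg bond orders in the IAO basis and charges are IAO charges, at B3LYP-D3(BJ)/def2-SVP on the data set's geometries. For the bond to C6 the calculation gives a bond order of 0.87 for N9-C6 at the transition state, and N9-C6 stands at 89% of its change in bond order. On the breaking bond: C4-N9 stands at 75% of its change in bond order. On the other new bond: C4-N8 stands at 30% of its change in bond order. For the former double bond the calculation gives a bond order of 1.17 for C6-N8. On the average over the ring: on average the three forming and breaking bonds stand at 64% of their change in bond order. The calculation also gives a synchronicity of 0.73 at the transition state.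

Where does the charge sit? The calculation gives a charge of -0.74 e on N8 at the transition state and a charge of -0.06 e on C4.

Now I need energies. For these, what follows is electronic energy at B3LYP-D3/TZVP in the gas phase wherever nothing else is named, with each barrier counted from the separate reactants, each as the data set optimised it on its own. The energies are the RGD1 data set's own, at B3LYP-D3/TZVP; the set assigned the saddle point to this reaction with a trained classifier and reports no path followed from it at a DFT level; bond orders and charges are ours, at B3LYP-D3(BJ)/def2-SVP on the data set's geometries. The calculation gives a barrier of 59.5 kcal/mol in electronic energy at B3LYP-D3/TZVP in the gas phase (above the separate reactants, each as the data set optimised it on its own). For the two sides it gives a reaction energy in electronic energy at B3LYP-D3/TZVP in the gas phase (between the molecules of the two sides, each as the data set optimised it on its own) that comes to -15.2 kcal/mol. For the way back it gives a reverse barrier of 74.7 kcal/mol in electronic energy at B3LYP-D3/TZVP in the gas phase (above the product as the data set optimised it on its own).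

Now the verdicts, item by item. On the barrier: the blind forecast of 34.0 kcal/mol for the barrier in electronic energy at B3LYP-D3/TZVP in the gas phase (above the separate reactants, each as the data set optimised it on its own) came out 25.5 kcal/mol too low. On the place of the saddle point: the blind forecast that the transition state would be central does not hold: the saddle point is late. On the forming bond: the blind forecast of 2.00 Å for N9-C6 at the transition state came out 0.46 Å too long. On the breaking bond: the forecast of 2.05 Å for C4-N9 came out 0.33 Å too short.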